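What sits at the reacting atoms? Look at the drawing, `COC(=O)O[C@H]1C[C@@H:1]2[N:2]=[N:6][C@@:7]1(C)[N:4]=[N:8]2>>COC(=O)O[C@H]1C[CH:1]=[N:2][N:6]=[C:7]1C.[N:8]#[N:4]`, and you find a methyl group on C7 and a methyl carbonate group on the ring carbon next to it, while C1 carries one hydrogen and has a methylene group beside it. The step drawn here, read from left to right, is a retro-Diels-Alder loss of dinitrogen from the bridged adduct of an azine and an alkene or allene.

What is the molecule on the left? It is a single bicyclic compound with C1 and C7 as its bridgeheads. Three bridges of two atoms each join them: the nitrogen pair N2 and N6, the nitrogen pair N4 and N8, and the two carbons you have just met. Both nitrogen pairs are drawn with a double bond.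

Which bonds go? Two bonds break, C7-N4 and N8-C1, and with them the whole N4 and N8 bridge leaves the ring system. Is any pair of atoms newly joined? No, you will find no such pair on the right; the new bonds there are new double bonds between atoms already joined. What are the two molecules on the right? One is dinitrogen, where N4-N8 is drawn as a triple bond. The other is a monocyclic azine with six ring atoms. In that ring, C7-N6 rises to a double bond, C1-N2 rises to a double bond, and N2-N6 drops to a single bond.

The class is one in which one molecule becomes two; each reaction energy is the difference between the separate, relaxed molecules of the two sides: what the product side has, less what the reactant side has; the level is B3LYP-D3(BJ)/def2-SVP in the gas phase, for geometries and harmonic frequencies too; free energies are for ideal gases at 298.15 K, each species at 1 atm. In electronic energy the reaction energy is -33.2 kcal/mol, in free energy -48.7 kcal/mol: this step's correction comes to -15.5 kcal/mol. -13.2 kcal/mol is the entropy term by itself: splitting one molecule into two trades vibration for translation and rotation; beside the entropy term stands -2.3 kcal/mol of zero-point energy and thermal enthalpy. For the 8,144 computed steps of whatever class in which one molecule becomes two, the largest with 24 non-hydrogen atoms, the median of the corrections is -15.1 kcal/mol and four in five fall between -17.1 kcal/mol and -13.3 kcal/mol; a step of an unknown class can go by this: take 15.1 kcal/mol off its electronic reaction energy, give or take 2.0 kcal/mol. That margin comes from the steps counted, most of which lose a small molecule, and does not hold for every class: many steps that split a molecule take off about 18 kcal/mol. Among 538 counted steps of this class the median correction is -15.3 kcal/mol; -15.8 kcal/mol to -14.9 kcal/mol holds four in five; this step lies inside that range. To estimate the reaction energy in free energy of a further step of this class, take 15.3 kcal/mol off its electronic reaction energy and allow 0.5 kcal/mol (how far that range reaches from its median); what the margin covers is the correction's spread, not the error of a reaction energy. For this step the coarser estimate is -48.3 kcal/mol, the computed value -48.7 kcal/mol: 0.4 kcal/mol away, inside the coarser rule's margin of 2.0 kcal/mol. By the class's rule the estimate is -33.2 kcal/mol less 15.3 kcal/mol, or -48.5 kcal/mol: a gap of 0.2 kcal/mol to the computed -48.7 kcal/mol, inside that rule's margin of 0.5 kcal/mol; the nearer estimate is the class's.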